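Begin, all of you, with the ring of six atoms at the saddle point, the ring in which the bonds change. To find its members, read the step as drawn: `CC(=O)/[CH:7]=[CH:6]/[CH:9]=[CH2:4].COC(=O)OC[CH:3]=[O:1]>>COC(=O)OC[C@@H:3]1[C@H:7](C(C)=O)[CH:6]=[CH:9][CH2:4][O:1]1`

As drawn, from left to right, this step is a hetero-Diels-Alder reaction of a diene with a heterodienophile.

Which atoms stand in that ring? You take C7, C6, C9 and C4 from the chain of `[CH2:4]=[CH:9]/[CH:6]=[CH:7]/C(C)=O`, and C3 and O1 from the aldehyde group of `COC(=O)OC[CH:3]=[O:1]`. What must change? Read it off the two sides: C7-C3 forms and C4-O1 forms. C3-O1 drops to a single bond, C7-C6 and C9-C4 each drop to a single bond, and C6-C9 rises to a double bond.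

The saddle point found is endo, with the acetyl carbonyl group s-trans to the C7-C6 double bond. It was optimised, with the minima on both sides, at B3LYP-D3(BJ)/def2-SVP, and every other level you meet here is a single point on those geometries. So two questions lie open: what does each other level do to the barrier, and how high does the barrier come at each?

The setting, unless another is named: electronic energy, B3LYP-D3(BJ)/def2-SVP, the gas phase, with a barrier measured from the separated molecules.

Take the shifts now, starting with the first single point: set against B3LYP-D3(BJ)/def2-SVP, B3LYP/6-31G(d)//B3LYP-D3(BJ)/def2-SVP raises the barrier, counted from the separated molecules, by 12.1 kcal/mol; both barriers are in electronic energy in the gas phase. What does the dispersion term do on its own? At B3LYP-D3(BJ)/def2-SVP, in electronic energy, the D3(BJ) dispersion term lowers the barrier, counted from the separated molecules, by 12.3 kcal/mol. What of a change of basis set, with the dispersion term kept? Set against B3LYP-D3(BJ)/def2-SVP, B3LYP-D3(BJ)/def2-TZVP//B3LYP-D3(BJ)/def2-SVP raises the barrier, counted from the separated molecules, by 5.6 kcal/mol; both barriers are in electronic energy in the gas phase. And with the basis set kept and the functional changed? Set against B3LYP-D3(BJ)/def2-SVP, PBE0-D3(BJ)/def2-SVP//B3LYP-D3(BJ)/def2-SVP lowers the barrier, counted from the separated molecules, by 1.6 kcal/mol; both barriers are in electronic energy in the gas phase. The remaining level changes both functional and basis set: set against B3LYP-D3(BJ)/def2-SVP, ωB97X-D/def2-TZVP//B3LYP-D3(BJ)/def2-SVP raises the barrier, counted from the separated molecules, by 8.5 kcal/mol; both barriers are in electronic energy in the gas phase.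

How high, then, is the barrier at each level? On the geometries optimised at B3LYP-D3(BJ)/def2-SVP, the saddle point's and those of the minima on both sides, the barrier in electronic energy above the separated molecules in the gas phase comes to 15.2 kcal/mol at B3LYP-D3(BJ)/def2-SVP, 27.3 kcal/mol at B3LYP/6-31G(d), 27.5 kcal/mol at B3LYP/def2-SVP, 20.8 kcal/mol at B3LYP-D3(BJ)/def2-TZVP, 13.6 kcal/mol at PBE0-D3(BJ)/def2-SVP and 23.7 kcal/mol at ωB97X-D/def2-TZVP.

Now turn to the two ends of the step, the product against the two reactants. The calculation gives a reaction energy of -24.8 kcal/mol in electronic energy between the separate, relaxed molecules of the two sides at B3LYP-D3(BJ)/def2-SVP in the gas phase. Next comes a reaction energy of -14.7 kcal/mol in electronic energy between the separate, relaxed molecules of the two sides at B3LYP/6-31G(d)//B3LYP-D3(BJ)/def2-SVP in the gas phase, and beside it stands a reaction energy of -15.7 kcal/mol in electronic energy between the separate, relaxed molecules of the two sides at B3LYP/def2-SVP//B3LYP-D3(BJ)/def2-SVP in the gas phase. With the basis set changed you find a reaction energy of -17.0 kcal/mol in electronic energy between the separate, relaxed molecules of the two sides at B3LYP-D3(BJ)/def2-TZVP//B3LYP-D3(BJ)/def2-SVP in the gas phase. Then come a reaction energy of -33.3 kcal/mol in electronic energy between the separate, relaxed molecules of the two sides at PBE0-D3(BJ)/def2-SVP//B3LYP-D3(BJ)/def2-SVP in the gas phase and a reaction energy of -23.9 kcal/mol in electronic energy between the separate, relaxed molecules of the two sides at ωB97X-D/def2-TZVP//B3LYP-D3(BJ)/def2-SVP in the gas phase.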